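Start with the groups on the reacting atoms in `CC/[CH:6]=[CH:5]\[CH:2]=[CH2:3].N#C[C:9]#[CH:8]>>CC[C@@H:6]1[CH:5]=[CH:2][CH2:3][CH:8]=[C:9]1C#N`. C6, one end of the diene, carries an ethyl group, and C3, its other end, is a bare methylene end. On the alkyne, C9 carries the cyano group and C8 carries a hydrogen. The step drawn here, read from left to right, is a Diels-Alder reaction with an alkyne as the dienophile.

Which bonds must change? C3-C8 and C6-C9 form, and C2-C5 rises to a double bond. C3-C2 and C5-C6 drop to single bonds, and C8-C9 drops to a double bond.

What should all this cost? The forecaster reasoned that the cyano group on C9 would lower the empty orbital of the alkyne and that it would pull the barrier down. It reasoned that the ethyl group on C6 would point inward toward the hydrogen on C3 and that this would raise the barrier. The forecaster judged that the two effects would have to be balanced against each other. The forecaster expected the reaction to release energy. It reasoned that two pi bonds would be traded for two new sigma bonds. It also thought that the alkyne pi bond would add to the release, though it mistakenly called that bond strong: the pi bond that an alkyne loses is weaker than an alkene's.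

How high is the climb? Unless something else is named, barriers are counted from the separated molecules and given in electronic energy, in the gas phase, at ωB97M-V/def2-TZVP//B3LYP-D3(BJ)/def2-SVP. You face a 23.7 kcal/mol barrier at ωB97M-V/def2-TZVP//B3LYP-D3(BJ)/def2-SVP in the gas phase, in electronic energy, above the separated molecules. The blind forecast of 24.0 kcal/mol for the barrier in electronic energy above the separated molecules at ωB97M-V/def2-TZVP//B3LYP-D3(BJ)/def2-SVP in the gas phase came out 0.3 kcal/mol too high, which counts as a hit.

Now change the kind of energy, one term after another. With the zero-point term in place you have a 24.9 kcal/mol barrier at ωB97M-V/def2-TZVP//B3LYP-D3(BJ)/def2-SVP in the gas phase, in electronic energy with zero-point energy, above the separated molecules. The next kind brings a 24.0 kcal/mol barrier at ωB97M-V/def2-TZVP//B3LYP-D3(BJ)/def2-SVP in the gas phase, in enthalpy, above the separated molecules. And the free energy? The calculation has a 36.3 kcal/mol barrier at ωB97M-V/def2-TZVP//B3LYP-D3(BJ)/def2-SVP in the gas phase, in free energy (harmonic, 1 atm), above the separated molecules. Change the treatment of the low modes and you find a 36.6 kcal/mol barrier at ωB97M-V/def2-TZVP//B3LYP-D3(BJ)/def2-SVP in the gas phase, in free energy (low modes after Grimme, 1 atm), above the separated molecules.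

The standard state of a free energy for dissolved molecules is the fixed reference concentration at which each species is counted. On that footing you read a 34.4 kcal/mol barrier at ωB97M-V/def2-TZVP//B3LYP-D3(BJ)/def2-SVP in the gas phase, in free energy (harmonic, 1 M), above the separated molecules. The other treatment of the low modes gives a 34.7 kcal/mol barrier at ωB97M-V/def2-TZVP//B3LYP-D3(BJ)/def2-SVP in the gas phase, in free energy (low modes after Grimme, 1 M), above the separated molecules.

Now keep the structures and change the method. Level after level on the same structures (the saddle point and the minima on both sides, from B3LYP-D3(BJ)/def2-SVP), the barrier in electronic energy above the separated molecules in the gas phase reads 17.2 kcal/mol at B3LYP-D3(BJ)/def2-SVP, 24.7 kcal/mol at B3LYP/6-31G(d), 15.4 kcal/mol at PBE0-D3(BJ)/def2-SVP and 23.7 kcal/mol at ωB97M-V/def2-TZVP. What happens on leaving the geometry's own level? Going from B3LYP-D3(BJ)/def2-SVP to B3LYP/6-31G(d)//B3LYP-D3(BJ)/def2-SVP, in electronic energy in the gas phase, raises the barrier, counted from the separated molecules, by 7.5 kcal/mol. Then, going from B3LYP-D3(BJ)/def2-SVP to PBE0-D3(BJ)/def2-SVP//B3LYP-D3(BJ)/def2-SVP, in electronic energy in the gas phase, lowers the barrier, counted from the separated molecules, by 1.8 kcal/mol.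

What does a solvent continuum do? The barrier, counted from the separated molecules, moves by 0.4 kcal/mol on the way from the gas phase into a conductor-like polarizable continuum model of acetonitrile, at B3LYP-D3(BJ)/def2-SVP, in electronic energy: the two values count as about the same. Next, the barrier, counted from the separated molecules, moves by 0.9 kcal/mol on the way from the gas phase into the SMD (solvation model based on density) continuum model of acetonitrile, at B3LYP-D3(BJ)/def2-SVP, in electronic energy: the two values count as about the same. With the other solvent, the barrier, counted from the separated molecules, moves by 0.1 kcal/mol on the way from the gas phase into a conductor-like polarizable continuum model of toluene, at B3LYP-D3(BJ)/def2-SVP, in electronic energy: the two values count as about the same. Finally, the barrier, counted from the separated molecules, moves by 0.1 kcal/mol on the way from the gas phase into the SMD (solvation model based on density) continuum model of toluene, at B3LYP-D3(BJ)/def2-SVP, in electronic energy: the two values count as about the same.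

Where does the step lead? The path ends with a reaction energy of -66.7 kcal/mol at ωB97M-V/def2-TZVP//B3LYP-D3(BJ)/def2-SVP in the gas phase, in electronic energy, between the minima at the two ends of the path. The calculation also has a reaction energy of -65.0 kcal/mol at B3LYP-D3(BJ)/def2-SVP in the gas phase, in electronic energy, between the minima at the two ends of the path. A third figure is a reaction energy of -69.1 kcal/mol at ωB97M-V/def2-TZVP//B3LYP-D3(BJ)/def2-SVP in the gas phase, in electronic energy, between the separate, relaxed molecules of the two sides. The blind forecast of -58.0 kcal/mol for the reaction energy in electronic energy between the separate, relaxed molecules of the two sides at ωB97M-V/def2-TZVP//B3LYP-D3(BJ)/def2-SVP in the gas phase came out 11.1 kcal/mol too high.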